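The forecaster had the drawing to work from and the list of bonds that change, and it had no number of the calculation: no energy, no distance, no charge. The step it faced was this: `C[S:6][O:3][CH2:9][C:4]#[C:7]c1ccncc1>>C[S@@:6](=[O:3])[C:7](c1ccncc1)=[C:4]=[CH2:9]`. The step drawn here, read from left to right, is a [2,3]-sigmatropic rearrangement of a propargylic sulfenate to an allenyl sulfoxide.

Read along the chain on the left: a methyl group sits on S6, S6 is bonded to O3, O3 to the methylene carbon C9, C9 to C4, and C4 is triple-bonded to C7, which carries the pyridyl ring. On the right S6 is bonded to C7 and still to O3, now its sulfinyl oxygen, and C4 has double bonds to both C7 and C9. So C7-S6 forms and C9-O3 breaks.

From these structures the forecaster pictured S6, O3, C9, C4 and C7 closing into a five-membered ring, with all the bonds shifting in one concerted move. The forecaster reasoned that a cyclic shift of this kind should run easily. It thought the sulfoxide should lie much lower in energy than the sulfenate, because a strong sulfur-oxygen double bond and a carbon-sulfur bond would replace a weak sulfur-oxygen single bond and a carbon-oxygen bond. The forecaster thought the pyridyl ring on C7 would act as a mild acceptor. It reasoned that the ring should stabilise negative character developing at C7 and should bring the barrier down a little against a plain alkyne. From all this the forecaster inferred a figure for the barrier. The forecaster reasoned that so strongly downhill a step should reach an early transition state. That early position should leave the C9-O3 bond only moderately stretched. The forecaster expected the C7-S6 bond to stay long at that point, given the large radius of sulfur and the early position.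

Now the calculation. The setting, unless another is named: electronic energy with zero-point energy, ωB97M-V/def2-TZVP//B3LYP-D3(BJ)/def2-SVP, the gas phase, with a barrier measured from the reactant at its lowest located minimum. The climb comes out as a barrier of 19.6 kcal/mol at ωB97M-V/def2-TZVP//B3LYP-D3(BJ)/def2-SVP in the gas phase, in electronic energy with zero-point energy, above the reactant at its lowest located minimum. The blind forecast of 17.0 kcal/mol for the barrier in electronic energy with zero-point energy above the reactant at its lowest located minimum at ωB97M-V/def2-TZVP//B3LYP-D3(BJ)/def2-SVP in the gas phase proved 2.6 kcal/mol too low. The step as a whole comes with a -3.8 kcal/mol reaction energy at ωB97M-V/def2-TZVP//B3LYP-D3(BJ)/def2-SVP in the gas phase, in electronic energy with zero-point energy, between the reactant and the product, each at its lowest located minimum.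

Next, the bond that closes. The optimised structure has C7-S6 measuring 2.25 Å at the transition state, set beside C7-S6 measuring 1.87 Å at the product end of the path. The blind forecast of 2.45 Å for C7-S6 at the transition state proved 0.20 Å too long. For the bond that breaks, the path opens with C9-O3 measuring 1.42 Å at the reactant end of the path, and the saddle point has C9-O3 measuring 1.86 Å at the transition state. The forecast of 2.00 Å for C9-O3 proved 0.14 Å too long, which counts as a hit.

Lengths give one view of the saddle point, and electrons give another. Charges are IAO charges and bond orders are Wiberg bond orders in the IAO basis, at B3LYP-D3(BJ)/def2-SVP. The path opens with a charge of 0.33 e on S6 at the reactant end of the path and a charge of -0.49 e on O3. The saddle point carries a charge of 0.71 e on S6 at the transition state and a charge of -0.65 e on O3.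

How far along does the step stand there? The two bonds named in the drawing show a bond order of 0.43 for C7-S6 and a bond order of 0.50 for C9-O3. The other ring bonds show a bond order of 1.41 for C4-C9, a bond order of 1.11 for O3-S6 and a bond order of 2.19 for C7-C4. C7-S6 stands at 56% of its change in bond order, and C9-O3 stands at 48% of its change in bond order. The two forming and breaking bonds have made 52% of their change in bond order on average. Along the path the bonds change in one stage. As for the look of the saddle point, the blind forecast that the transition state would be early does not hold: the transition state is central.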